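In `[H]/[N:3]=[C:8](/[CH:6]=[CH:5]\N=C)[NH:9]N` the carbon C8 carries three things: the imine nitrogen N3 with its hydrogen, the hydrazino nitrogen N9 with an amino group on it, and the chain carbon C6. C6 is doubly bonded to C5, and C5 bears a nitrogen that ends in a methylene group.

What has to happen to reach `C=N[CH:5]([CH:6]=[C:8]=[NH:3])[NH:9]N`? N9 leaves one end of the three-carbon chain and lands on the other. The bond N9-C5 forms. The bond N9-C8 breaks. C5-C6 drops to a single bond, and C8-C6 rises to a double bond, so that C8 ends up doubly bonded on both sides. At the transition state N9, C8, C6 and C5 make a ring of four atoms, with N3 outside it.

What would one expect from the structures alone? The forecaster pictured N9 bridging C8 and C5 in a four-centre arrangement and judged this an expensive way to move a neutral group. It reasoned that the lone pair on N9 could help by attacking C5, but that this help would only soften the cost. The forecaster judged the cumulated product less stable than the conjugated reactant, so the transition state should look like the product. From that the forecaster inferred that N9-C8 would stretch before N9-C5 shortened. The forecaster thought that one migrating atom passing through one bridged geometry should give a single continuous stage.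

Two conventions come before the numbers. For the energies, unless something else is named, an energy here is an electronic energy at B3LYP-D3(BJ)/def2-SVP in the gas phase, and a barrier is counted from the minimum at the reactant end of the path. For the bonds, bond orders are Wiberg bond orders in the IAO basis.

Where does N9 stand on the way up the climb? The thing to look at is its distance to each of the two carbons: 25% into the stretch of the path in which the bonds change, the electronic energy at B3LYP-D3(BJ)/def2-SVP in the gas phase stands at 62.3 kcal/mol above the minimum at the reactant end of the path; N9-C5 is 2.05 Å long (bond order 0.32), N9-C8 is 1.51 Å long (0.90).

Where is the top, and how high is it? In the calculation, the transition state comes at 32% of the stretch of the path in which the bonds change. The path itself has a barrier in electronic energy above the minimum at the reactant end of the path at B3LYP-D3(BJ)/def2-SVP in the gas phase that comes to 65.3 kcal/mol. On the same geometries the second level gives a barrier in electronic energy above the minimum at the reactant end of the path at ωB97M-V/def2-TZVP//B3LYP-D3(BJ)/def2-SVP in the gas phase that comes to 63.8 kcal/mol. On the height, the blind forecast of 48.0 kcal/mol for the barrier in electronic energy above the minimum at the reactant end of the path at B3LYP-D3(BJ)/def2-SVP in the gas phase came out 17.3 kcal/mol too low. Concerning the place of the saddle point, the blind forecast that the transition state would be late does not hold: judged by how far the bond changes have come, the transition state is early.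

What does the four-membered ring look like beyond the top? Again both bonds of N9 are the ones to watch: 50% into the stretch of the path in which the bonds change, the electronic energy at B3LYP-D3(BJ)/def2-SVP in the gas phase stands at 56.4 kcal/mol above the minimum at the reactant end of the path; N9-C5 is 1.55 Å long (bond order 0.85), N9-C8 is 1.64 Å long (0.69).

Which of the two bonds of N9 changes when? For the new bond, N9-C5 is half changed at 31% of the stretch of the path in which the bonds change. For the old one, N9-C8 is half changed at 71% of that stretch. The blind forecast that N9-C8 would change before N9-C5 along the path does not hold: along the path N9-C5 changes before N9-C8.

Is the path one continuous movement? The forecast that the path would run in one stage does not hold: the path runs in two stages through a single transition state, with no minimum between them.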